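Here is the step on the board: `Clc1ccc([N:9]=[N+:6]=[N-:5])cc1.C[C:2](C)=[CH:8]CC#N>>C[C:2]1(C)[N:9](c2ccc(Cl)cc2)[N:6]=[N:5][C@H:8]1CC#N`. The forecaster's first thought was that the two ends of the alkene would not behave alike. The step drawn here, read from left to right, is a 1,3-dipolar cycloaddition of an azide to an alkene. Partner A is `[N-:5]=[N+:6]=[N:9]c1ccc(Cl)cc1`, which bears N5, N6 and N9, and partner B is `C[C:2](C)=[CH:8]CC#N`, which bears C2 and C8.

What can you read off the drawing? C2 carries two methyl groups, and C8 carries a hydrogen and the cyanomethyl group. N9 carries the para-chlorophenyl ring. Two bonds form, N9-C2 and N5-C8, and a five-membered ring closes.

The forecaster reasoned that N9-C2 should trail at the saddle point because C2 already carries two methyl groups. It expected N5-C8 to be clearly the shorter of the two forming bonds there.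

How high a barrier? The forecaster judged that the para-chlorophenyl group would give the azide some activation. It reasoned that the alkene lacked any such help and that its dimethyl carbon would add to the cost. The forecaster guessed a barrier from these two thoughts.

And the transition state? The forecaster reasoned that both forming bonds would still be long against their final lengths. It reasoned that the alkene would be partly pyramidalised. It judged that the transition state would therefore be central.

Keep those guesses in your head while we turn to the calculation. What follows is electronic energy at ωB97M-V/def2-TZVP on geometries from B3LYP-D3(BJ)/def2-SVP in the gas phase, with each barrier counted from the separated molecules, wherever nothing else is named.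

Does a continuum medium change the climb? The barrier, counted from the separated molecules, rises by 2.3 kcal/mol on the way from the gas phase into a conductor-like polarizable continuum model of acetonitrile, at B3LYP-D3(BJ)/def2-SVP, in electronic energy. The barrier, counted from the separated molecules, rises by 1.4 kcal/mol on the way from the gas phase into a conductor-like polarizable continuum model of toluene, at B3LYP-D3(BJ)/def2-SVP, in electronic energy.

And how does the barrier depend on the method? On the geometries optimised at B3LYP-D3(BJ)/def2-SVP, the saddle point's and those of the minima on both sides, the barrier in electronic energy above the separated molecules in the gas phase comes to 11.0 kcal/mol at B3LYP-D3(BJ)/def2-SVP, 15.9 kcal/mol at B3LYP-D3(BJ)/def2-TZVP, 14.7 kcal/mol at M06-2X/6-31G(d), 20.7 kcal/mol at ωB97X-D/def2-TZVP and 17.9 kcal/mol at ωB97M-V/def2-TZVP. The blind forecast of 21.5 kcal/mol for the barrier in electronic energy above the separated molecules at ωB97M-V/def2-TZVP//B3LYP-D3(BJ)/def2-SVP in the gas phase was 3.6 kcal/mol too high.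

Beyond the barrier lies a -30.3 kcal/mol reaction energy between the separate, relaxed molecules of the two sides, in electronic energy at ωB97M-V/def2-TZVP//B3LYP-D3(BJ)/def2-SVP in the gas phase. Where do the frontier orbitals of the two partners stand? The gap from the HOMO of partner A to the LUMO of partner B at B3LYP-D3(BJ)/def2-SVP, 6.3 eV, is larger than the gap from the HOMO of partner B to the LUMO of partner A at B3LYP-D3(BJ)/def2-SVP, 5.8 eV.

What does the saddle point look like? The optimised structure has N9-C2 at 2.21 Å at the transition state. The forecast of 2.35 Å for N9-C2 was 0.14 Å too long, which counts as a hit. The other forming bond appears as N5-C8 at 2.09 Å. The forecast of 2.15 Å for N5-C8 was 0.06 Å too long, which counts as a hit. For scale, compare N9-C2 at 1.49 Å at the product end of the path and N5-C8 at 1.48 Å.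

Now look at the electrons. By bond order is meant the Wiberg bond order in the IAO basis, by charge the IAO charge, at B3LYP-D3(BJ)/def2-SVP. Take two atoms, one on each forming bond, from reactant to saddle point. The calculation has N9 with a charge of -0.26 e at the reactant end of the path and then N9 with a charge of -0.20 e at the transition state. On the alkene side stands C8 with a charge of -0.17 e at the reactant end of the path, and then C8 with a charge of -0.15 e at the transition state.

Inside the two partners you see N9-N6 with a bond order of 1.38, C2-C8 with a bond order of 1.47 and N5-N6 with a bond order of 2.08. Compare the two forming bonds: the bond order of N9-C2 at the transition state, 0.29, is smaller than that of N5-C8, 0.39.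

How far have they come? Here N9-C2 stands at 31% of its change in bond order at the transition state, and N5-C8 stands at 39% of its change in bond order. On average the two forming bonds stand at 35% of their change in bond order. Along the path the bonds change in one stage. As for the look of the saddle point, the blind forecast that the transition state would be central does not hold: the transition state is early.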